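In `CCO[C@H:8]([CH2:9][CH:7]=[CH2:4])[CH:2]=[CH2:5]` the carbon C8 bears an ethoxy group, a vinyl group that begins at C2, and an allyl group attached through C9. The two alkene ends, C4 and C5, are both unsubstituted methylene carbons. On the way to `CCO/[CH:8]=[CH:2]\[CH2:5][CH2:4][CH:7]=[CH2:9]` the bond C4-C5 forms and the bond C9-C8 breaks. C7-C9 and C8-C2 each become a double bond as drawn. C4-C7 and C2-C5 each become a single bond as drawn. The reacting atoms form a ring of six atoms at the transition state, in a chair shape, and the ethoxy oxygen ends up on an alkene carbon.

The forecaster reasoned that an oxygen lone pair on a carbon of the breaking bond would stabilise the allyl-like part around C8 at the transition state. It therefore expected a barrier below that of the unsubstituted hexadiene. For the reaction energy, the forecaster argued that conjugation of the oxygen with the new double bond should stabilise the product. It expected this stabilisation to be partly offset by the loss of a more substituted alkene carbon (a mistaken premise, since alkene substitution in fact increases) and by the cis arrangement, so that the step would release some energy.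

A convention comes before any energy: unless something else is named, an energy here is an electronic energy at ωB97M-V/def2-TZVP on geometries from B3LYP-D3(BJ)/def2-SVP in the gas phase, and a barrier is counted from the reactant at its lowest located minimum. For this saddle point the calculation finds a barrier of 39.5 kcal/mol in electronic energy above the reactant at its lowest located minimum at ωB97M-V/def2-TZVP//B3LYP-D3(BJ)/def2-SVP in the gas phase. On the height of the climb, the blind forecast of 28.5 kcal/mol for the barrier in electronic energy above the reactant at its lowest located minimum at ωB97M-V/def2-TZVP//B3LYP-D3(BJ)/def2-SVP in the gas phase was 11.0 kcal/mol too low. The two sides of the equation are separated by a reaction energy of -1.4 kcal/mol in electronic energy between the separate, relaxed molecules of the two sides at ωB97M-V/def2-TZVP//B3LYP-D3(BJ)/def2-SVP in the gas phase. The blind forecast of -4.5 kcal/mol for the reaction energy in electronic energy between the separate, relaxed molecules of the two sides at ωB97M-V/def2-TZVP//B3LYP-D3(BJ)/def2-SVP in the gas phase was 3.1 kcal/mol too low.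

The same saddle point carries other numbers once the kind of energy changes. With vibrations included at their ground level, going from electronic energy to electronic energy with zero-point energy at B3LYP-D3(BJ)/def2-SVP in the gas phase moves the barrier, counted from the reactant at its lowest located minimum, by 0.6 kcal/mol, which counts as about the same. One kind further, going from electronic energy to enthalpy at B3LYP-D3(BJ)/def2-SVP in the gas phase lowers the barrier, counted from the reactant at its lowest located minimum, by 1.4 kcal/mol. Entropy then enters, and the result is a barrier of 40.4 kcal/mol in free energy (harmonic, 1 atm) above the reactant at its lowest located minimum at ωB97M-V/def2-TZVP//B3LYP-D3(BJ)/def2-SVP in the gas phase. In the treatment of low modes after Grimme, the entropy of each vibration lies between that of a harmonic oscillator and that of a free rotor, closer to the rotor the softer the vibration, while zero-point energy and enthalpy stay harmonic. Handled in this way, the step has a barrier of 40.0 kcal/mol in free energy (low modes after Grimme, 1 atm) above the reactant at its lowest located minimum at ωB97M-V/def2-TZVP//B3LYP-D3(BJ)/def2-SVP in the gas phase. The other standard state yields a barrier of 40.0 kcal/mol in free energy (low modes after Grimme, 1 M) above the reactant at its lowest located minimum at ωB97M-V/def2-TZVP//B3LYP-D3(BJ)/def2-SVP in the gas phase.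

The starting point of the count is a separate choice. Following the path back from the saddle point leads to a minimum of its own, and from there the calculation has a barrier of 37.2 kcal/mol in electronic energy above the minimum at the reactant end of the path at ωB97M-V/def2-TZVP//B3LYP-D3(BJ)/def2-SVP in the gas phase.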